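What barrier does the step `CCO[C:8](CCC/[CH:6]=[CH:9]/[CH:4]=[CH2:5])=[CH2:3]>>CCO[C@@:8]12CCC[C@@H:6]1[CH:9]=[CH:4][CH2:5][CH2:3]2` have at each of three levels of theory, on one set of geometries?

The new bonds are C5-C3 and C6-C8, and these two form in the same step. As drawn, no bond breaks outright. C5-C4 drops to a single bond, C9-C6 drops to a single bond, C3-C8 drops to a single bond, and C4-C9 rises to a double bond. In the reactant, C5, C4, C9 and C6 make up the diene, while C3 and C8 carry the other double bond. The ethoxy group stands on C8. A chain of three methylene groups links C8 to C6, so one molecule carries both reacting units. In the product, C3, C5, C4, C9, C6 and C8 form a six-membered ring, and C6, C8 and the three methylene carbons form a five-membered ring. The two rings share C6-C8.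

As drawn, from left to right, this step is an intramolecular Diels-Alder reaction.

The geometries come from B3LYP-D3(BJ)/def2-SVP in gas phase: the saddle point and the minima on both sides were optimised there. At the saddle point the ring fusion is cis. Two further levels, ωB97X-D/6-311+G(d,p) and ωB97X-D/def2-TZVP, are single points on those geometries. They share one functional and differ in basis set.

Three things are open. How high is the saddle point above the reactant at the geometry's own level? What does each single-point level give for the barrier and for the reaction energy? By how much does each barrier differ from the one at the geometry's own level?

Unless something else is named, an energy here is an electronic energy at B3LYP-D3(BJ)/def2-SVP in the gas phase and a barrier is counted from the reactant at its lowest located minimum. For the geometry's own level, the calculation gives a barrier of 27.7 kcal/mol above the reactant at its lowest located minimum, in electronic energy at B3LYP-D3(BJ)/def2-SVP in the gas phase. The product end of the path comes with a reaction energy of -27.6 kcal/mol between the reactant and the product, each at its lowest located minimum, in electronic energy at B3LYP-D3(BJ)/def2-SVP in the gas phase.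

Now the first single-point level. The saddle point here stands at a barrier of 33.1 kcal/mol above the reactant at its lowest located minimum, in electronic energy at ωB97X-D/6-311+G(d,p)//B3LYP-D3(BJ)/def2-SVP in the gas phase. The product end comes with a reaction energy of -32.6 kcal/mol between the reactant and the product, each at its lowest located minimum, in electronic energy at ωB97X-D/6-311+G(d,p)//B3LYP-D3(BJ)/def2-SVP in the gas phase. In electronic energy in the gas phase, the change from B3LYP-D3(BJ)/def2-SVP to ωB97X-D/6-311+G(d,p)//B3LYP-D3(BJ)/def2-SVP raises the barrier, counted from the reactant at its lowest located minimum, by 5.4 kcal/mol.

Then the second single-point level, with the other basis set. Here the calculation arrives at a barrier of 34.2 kcal/mol above the reactant at its lowest located minimum, in electronic energy at ωB97X-D/def2-TZVP//B3LYP-D3(BJ)/def2-SVP in the gas phase. For the product end it has a reaction energy of -31.1 kcal/mol between the reactant and the product, each at its lowest located minimum, in electronic energy at ωB97X-D/def2-TZVP//B3LYP-D3(BJ)/def2-SVP in the gas phase. In electronic energy in the gas phase, the change from B3LYP-D3(BJ)/def2-SVP to ωB97X-D/def2-TZVP//B3LYP-D3(BJ)/def2-SVP raises the barrier, counted from the reactant at its lowest located minimum, by 6.5 kcal/mol.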